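Question: which bonds have to be made and broken, named by their atom labels, in `C[C@@H:1]1[N:4]=[N:8][CH2:9][CH:6]=[C:5]1C(F)(F)F>>C/[CH:1]=[C:5](\C(F)(F)F)[CH:6]=[CH2:9].[N:4]#[N:8]`?

As drawn, from left to right, this step is a retro-Diels-Alder loss of dinitrogen from a 3,6-dihydropyridazine to a diene.

Answer: C1-N4 breaks and C9-N8 breaks, and no bond forms between atoms that were apart. The reactant is a six-membered ring running C1, N4, N8, C9, C6, C5, with one double bond between N4 and N8 and another between C5 and C6. C1 carries a methyl group and one hydrogen and is a stereocentre as drawn. C5 carries the trifluoromethyl group, C6 carries one hydrogen, and C9 is a methylene group. Two molecules stand on the product side. One is dinitrogen, in which N8-N4 rises to a triple bond. The other is an open-chain diene with the carbon sequence C1, C5, C6, C9. In the diene, C1-C5 rises to a double bond, C6-C9 rises to a double bond, and C5-C6 drops to a single bond. C9 is the methylene end of the diene, and C1, with its methyl group and hydrogen, is the other end. The C1-C5 double bond is drawn with the methyl group and the trifluoromethyl group on the same side.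

The two levels differ in how the energy is computed, not in the structures: the geometries are those of B3LYP-D3(BJ)/def2-SVP; electronic energies in the gas phase are used throughout; a reaction energy is the difference between the separate, relaxed molecules of the two sides. For this step the calculation gives a reaction energy of -34.5 kcal/mol at M06-2X/def2-TZVP and of -33.2 kcal/mol at ωB97M-V/def2-TZVP; the shift is +1.3 kcal/mol. In this class, with 345 steps counted, the shift has a median of +1.1 kcal/mol, eight of ten from +0.6 kcal/mol to +1.8 kcal/mol; this step is among those counted and lies inside that span. For a further step in this class, the estimate of the reaction energy at ωB97M-V/def2-TZVP is the value at M06-2X/def2-TZVP plus 1.1 kcal/mol, with a margin of 0.7 kcal/mol, as far as that span reaches from the median; the margin is on the shift between the two levels alone, not on how accurate either level is. For this step the rule yields -34.5 kcal/mol plus 1.1 kcal/mol, that is -33.4 kcal/mol; the value computed at ωB97M-V/def2-TZVP is -33.2 kcal/mol, a gap of 0.2 kcal/mol, inside the margin.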